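`CO[B:2](OC)[CH2:4][C:1](CC#N)=[O:9]`

A: Start with what sits on boron. B2 carries two methoxy groups and is bonded to C4, a methylene carbon. C4 is joined to the carbonyl carbon C1, which carries O9 and a methylene arm ending in the cyano group.

B: And the step itself?

A: It is drawn as `CO[B:2](OC)[CH2:4][C:1](CC#N)=[O:9]>>CO[B:2](OC)[O:9][C:1](CC#N)=[CH2:4]`. The step drawn here, read from left to right, is a 1,3-shift of boron from carbon to oxygen in an alpha-boryl ketone.

B: Which bonds change in that drawing?

A: B2-O9 forms and B2-C4 breaks. C4-C1 rises to a double bond and C1-O9 drops to a single bond.

B: Before any numbers, what would one expect from these structures?

A: The forecaster reasoned that the two methoxy groups would damp the Lewis acidity of boron, and that O9 would still donate into the empty orbital. It expected O9 to begin a dative bond to B2 with B2-C4 still largely intact. B2-O9 should then change before B2-C4.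

B: And the position of the transition state?

A: The forecaster concluded that the strong boron-oxygen bond would make the step clearly downhill, and that the transition state would be early. It expected a single transition state with no intermediate plateau, and the path should then run in one stage. It guessed a barrier height from the cyclic arrangement of B2, C4, C1 and O9 and from the damped Lewis acidity of boron.

B: Now the calculation. What do its energies and bond orders refer to?

A: Unless something else is named, an energy here is an electronic energy at B3LYP-D3(BJ)/def2-SVP in the gas phase, and a barrier is counted from the minimum at the reactant end of the path. By bond order is meant the Wiberg bond order in the IAO basis.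

B: Take boron. Where do B2-O9 and B2-C4 stand at the start of the stretch?

A: At 2% of the stretch of the path in which the bonds change the electronic energy at B3LYP-D3(BJ)/def2-SVP in the gas phase is 13.9 kcal/mol above the minimum at the reactant end of the path, with B2-O9 at 2.19 Å (bond order 0.12), B2-C4 at 1.62 Å (0.87).

B: Where does the transition state lie?

A: The transition state comes at 31% of the stretch of the path in which the bonds change.

B: How high is it?

A: The second level gives a barrier in electronic energy above the minimum at the reactant end of the path at ωB97M-V/def2-TZVP//B3LYP-D3(BJ)/def2-SVP in the gas phase that comes to 29.2 kcal/mol. The path itself has a barrier in electronic energy above the minimum at the reactant end of the path at B3LYP-D3(BJ)/def2-SVP in the gas phase that comes to 31.4 kcal/mol. The blind forecast of 18.0 kcal/mol for the barrier in electronic energy above the minimum at the reactant end of the path at B3LYP-D3(BJ)/def2-SVP in the gas phase lies 13.4 kcal/mol under the calculated value.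

B: Do B2-O9 and B2-C4 change together or one after the other?

A: B2-O9 is half changed at 29% of the stretch of the path in which the bonds change, and B2-C4 is half changed at 33% of that stretch. The blind forecast that B2-O9 would change before B2-C4 along the path stays open: the calculation does not settle it.

B: How far have the bond changes come at the transition state?

A: The blind forecast that the transition state would be early does not hold: judged by how far the bond changes have come at the transition state, 49% on average (under 40% early, over 60% late), the transition state is central; the per cent of the stretch says where it lies on the way, which is another measure.

B: How many stages does the path have?

A: The blind forecast that the path would run in one stage holds: the path runs in one stage.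

B: Back to boron, further along. What do B2-O9 and B2-C4 show there?

A: At 49% of the stretch of the path in which the bonds change the electronic energy at B3LYP-D3(BJ)/def2-SVP in the gas phase is 19.8 kcal/mol above the minimum at the reactant end of the path, with B2-O9 at 1.47 Å (bond order 0.83), B2-C4 at 2.20 Å (0.15). At 49% of that stretch the path is not yet at its end: the energy there lies 31.7 kcal/mol above the minimum at the product end of the path. The calculation finds a reaction energy in electronic energy between the minima at the two ends of the path at B3LYP-D3(BJ)/def2-SVP in the gas phase that comes to -11.9 kcal/mol.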